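Pencils out, please, and keep your eyes on the drawings. The first reaction starts from `C[CH:7]=[O:13]` and `[H]/N=[C:9](\C)[NH2:14]`. The second reaction starts from `[H]/[N:12]=[CH:8]/O` and `C=[C:1]=[CH:4][CH2:10]N`.

In the first reaction the left-hand molecule is an aldehyde, acetaldehyde, with a methyl group on its carbonyl carbon. That carbon is C7, it carries one hydrogen, and the oxygen doubly bonded to it is O13. The partner is an amidine: one carbon, C9, holds a methyl group, a doubly bonded imine nitrogen with a single hydrogen on it, and a singly bonded amino group whose nitrogen is N14. Both methyl groups and the imine nitrogen carry no label, and they stay out of the story of the bonds. Neither molecule holds a ring or a formal charge.

In the second reaction the small molecule is an imine with a hydroxyl group on its carbon. C8 holds one hydrogen and that hydroxyl group and is doubly bonded to N12, and N12 holds a hydrogen of its own. Its partner is an allene with an aminomethyl arm. A methylene end is doubly bonded to the middle carbon C1, C1 is doubly bonded to C4, and C4 carries one hydrogen and a single bond to C10. C10 holds an amino group and two hydrogens, and one of those two we will call H10. Here too the drawing shows no ring and no formal charge.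

Now follow the atoms across the arrow. The first reaction ends at `[H]/N=[C:9](\C)[O:13][C@@H:7](C)[NH2:14]`. One molecule stands on the right, and it holds every atom of the two on the left. Trace N14: it starts on C9 and ends on C7. N14-C7 forms, and C9-N14 breaks. C9-O13 forms, which ties the old carbonyl oxygen to the amidine carbon. C7-O13 drops to a single bond. Four atoms carry all of these changes, C7, O13, C9 and N14, and at the transition state these reacting atoms form a ring of four atoms. What is new on the right? The carbonyl group is gone. C7 now bears four different partners: its methyl group, its hydrogen, the amino group and O13, and the drawing gives that centre a defined handedness. O13 links C7 to C9, and C9 keeps its methyl group and its imine nitrogen.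

The second reaction ends at `C=[C:1](/[CH:4]=[CH:10]\N)[CH:8](O)[NH2:12]`. Again one molecule stands on the right. C8-C1 forms, and the two starting molecules are joined through carbon. H10 moves across: C10-H10 breaks and N12-H10 forms. C8-N12 drops to a single bond. C1-C4 drops to a single bond. C4-C10 rises to a double bond. Walk round the atoms that carry these changes, C8, N12, H10, C10, C4 and C1, and you close a loop: at the transition state these reacting atoms form a ring of six atoms. The allene unit is gone. C1 keeps its methylene end, doubly bonded, and now holds C8 and C4. C4 and C10 share a double bond with the amino group on C10, and C1-C4 stands between the two carbon-carbon double bonds. C8 now bears its hydrogen, its hydroxyl group, C1 and a new amino group, which is N12 with its two hydrogens. The old amino group and the hydroxyl group hold their places from start to end.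

Where are the two alike? Each takes two neutral molecules to one, each forms two bonds and breaks one, and in each a double bond from carbon to a heteroatom ends as a single bond: carbon to oxygen in the first reaction, carbon to nitrogen in the second. They part on much else. The first reaction moves a whole amino group from carbon to carbon, the second moves one hydrogen from carbon to nitrogen. Counting atoms other than hydrogen, the first reaction holds seven and the second eight. The carbonyl group belongs to the first reaction alone, the allene unit to the second alone.

Read across both drawings, and in the second reaction a hydrogen is among the atoms whose bonds form or break, in the first reaction none is; both start from two molecules and end as one; the two are paired because their electronic barriers lie within 5.0 kcal/mol, their heavy atoms within three, they share no molecule and are not of one class.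

The level is ωB97M-V/def2-TZVP on geometries from B3LYP-D3(BJ)/def2-SVP in the gas phase throughout; each barrier is counted from the separated molecules. A frequency calculation at B3LYP-D3(BJ)/def2-SVP gives the zero-point and thermal terms; the temperature is 298.15 K. The first reaction's barrier in kcal/mol: electronic energy 41.4; with zero-point energy 43.8; enthalpy 42.4; free energy (harmonic, 1 atm) 56.7; free energy (low modes after Grimme, 1 M) 55.0. The second reaction's barrier in kcal/mol: electronic energy 37.5; with zero-point energy 36.6; enthalpy 35.6; free energy (harmonic, 1 atm) 49.5; free energy (low modes after Grimme, 1 M) 47.6.

Every atom on the left of each drawing reappears on the right, in one molecule. Moving the standard state from 1 atm to 1 M lowers both free-energy barriers by 1.9 kcal/mol at 298.15 K (RT ln 24.46): in each reaction two molecules become one saddle point. What is left of the last step once the standard state is set aside, about +0.1 in the first reaction and about 0.0 kcal/mol in the second, is the low modes' treatment after Grimme.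

The first reaction's barrier is the higher in both: by 3.9 kcal/mol in electronic energy and by 7.4 kcal/mol in free energy (low modes after Grimme, 1 M), a gap wider by 3.5 kcal/mol. Step by step, the first reaction's barrier less the second's changes by +3.3 with zero-point energy, by -0.4 on the way to enthalpy, by +0.4 on the way to free energy and by +0.2 kcal/mol in the last step: together +3.5 kcal/mol, from +3.9 kcal/mol in electronic energy to +7.4 kcal/mol in free energy (low modes after Grimme, 1 M); a plus raises the first reaction's barrier against the second's. No other step moves the gap as far as zero-point energy does; that step leads in 57 of every 100 pairs of this kind (a hydrogen at the changing bonds in one reaction alone; both from two molecules to one) drawn as this one is, computed alike, in which one step leads at all. Adding zero-point energy moves the second reaction's barrier by -0.9 and the first reaction's by +2.4 kcal/mol: the second reaction's step is the lower by 3.3 kcal/mol.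

Look at C10-H10 on the drawing: it joins H10 to C10, the carbon between C4 and the amino group in the allene partner. Above 2,500 cm-1 the first reaction has ten modes in the two separate molecules and ten at the saddle point, the second ten and nine; in both the first count equals the number of bonds to hydrogen atoms; in the second reaction one bond to hydrogen breaks, C10-H10, and one such mode is missing at the saddle point; in the first reaction none breaks and none is missing.

Every hydrogen on the two drawings is bonded to carbon, nitrogen or oxygen; split its stretch from everything else, and the modes above 2,500 cm-1 move the first reaction's barrier by -0.4 and the second's by -5.6 kcal/mol: the second reaction's part is the lower by 5.2 kcal/mol; all other modes together move the first's by +2.8 and the second's by +4.7 kcal/mol.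

Back on the board stand the aldehyde with the amidine and the allene with its imine partner: in this pair, as in 67 of 100 of its kind, the lower zero-point step is that of the reaction with a hydrogen among the atoms whose bonds form or break; here every pair of the kind is counted, whichever step leads, and only the two zero-point steps are compared. The modes above 2,500 cm-1 are the stretches of the bonds to hydrogen; in the second reaction the hydrogen whose bond breaks has no such stretch at the saddle point, and that stretch's zero-point energy comes off the barrier; all other modes together take back 1.9 kcal/mol of the 5.2 kcal/mol that the modes above 2,500 cm-1 put between the two zero-point steps.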